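In `N[c:4]1[cH:6][cH:9][c:5](O)[nH]1` the two carbons that flank the ring nitrogen each carry a heteroatom group: C4 bears the amino group and C5 the hydroxyl group. Between them, on the side of the ring away from the nitrogen, lie the two unsubstituted carbons C6 and C9. The labelled reaction is `N[c:4]1[nH][c:5](O)[cH:9][cH:6]1>>N[C@:4]12N[C@@:5]1(O)[CH:9]=[CH:6]2`. Read from the drawing, one bond forms: C4-C5 closes across the five-membered ring. In the product `N[C@@:4]12[CH:6]=[CH:9][C@:5]1(O)N2` the nitrogen, C4 and C5 make up a three-membered ring, while C4, C5, C9 and C6 make up a four-membered ring that shares the new bond with it. C6-C9 rises to a double bond, and the amino and hydroxyl groups now stand on the two bridgehead carbons, both of which have four single bonds.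

A flat heterocycle is thus turned into a fused bicycle of two small rings. How high is the barrier for that closure, and where does the product lie relative to the reactant? How far does the answer depend on the level chosen? The convention comes before any number: unless something else is named, an energy here is an electronic energy at B3LYP-D3(BJ)/def2-SVP in the gas phase, and a barrier is counted from the minimum at the reactant end of the path. For the closure of C4-C5 the calculation finds a 98.5 kcal/mol barrier in electronic energy above the minimum at the reactant end of the path at B3LYP-D3(BJ)/def2-SVP in the gas phase. The product end of the path is described by a reaction energy in electronic energy between the minima at the two ends of the path at B3LYP-D3(BJ)/def2-SVP in the gas phase that comes to 83.1 kcal/mol.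

The remaining levels are single points on the same optimised structures. Leaving out the dispersion correction yields a 99.1 kcal/mol barrier in electronic energy above the minimum at the reactant end of the path at B3LYP/def2-SVP//B3LYP-D3(BJ)/def2-SVP in the gas phase. On the size of that term, at B3LYP-D3(BJ)/def2-SVP, in electronic energy, the D3(BJ) dispersion term moves the barrier, counted from the minimum at the reactant end of the path, by 0.6 kcal/mol, which counts as about the same. The corresponding energy balance is a reaction energy in electronic energy between the minima at the two ends of the path at B3LYP/def2-SVP//B3LYP-D3(BJ)/def2-SVP in the gas phase that comes to 82.9 kcal/mol.

The third level changes both the density functional and the basis set. Its single points yield a 96.6 kcal/mol barrier in electronic energy above the minimum at the reactant end of the path at ωB97M-V/def2-TZVP//B3LYP-D3(BJ)/def2-SVP in the gas phase. Set against the level of the geometries, going from B3LYP-D3(BJ)/def2-SVP to ωB97M-V/def2-TZVP//B3LYP-D3(BJ)/def2-SVP, in electronic energy in the gas phase, lowers the barrier, counted from the minimum at the reactant end of the path, by 1.9 kcal/mol. For the two minima the same single points return a reaction energy in electronic energy between the minima at the two ends of the path at ωB97M-V/def2-TZVP//B3LYP-D3(BJ)/def2-SVP in the gas phase that comes to 75.8 kcal/mol.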